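How high is the barrier when the isopropyl radical meets this substrate's alkene? Reaction as drawn: `c1ccc2N(CCc2c1)c1c2c(cc(c(c2)NC(=O)[C:4](C)=[CH2:6])O[C@H]2COCC2)ncn1.C[CH:1]C>>c1nc(c2cc(NC([C:4]([CH2:6][CH:1](C)C)C)=O)c(cc2n1)O[C@@H]1CCOC1)N1c2c(cccc2)CC1`.

In kind, the step is an attack of a carbon radical at the methylene end of an alkene that bears a carbonyl group.

Reading the structures, atom by atom. C1 is the radical carbon and carries two methyl groups and one hydrogen. C6 is a terminal methylene, double-bonded to C4. C4 carries a methyl group and the amide carbonyl. The amide nitrogen is bonded to a fused bicyclic ring system, and the neighbouring ring carbon bears an oxygen linked to a five-membered cyclic ether. None of those outer groups changes between the two sides of the drawing.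

Bond bookkeeping: C6-C1 forms, C6-C4 turns into a single bond, and nothing breaks as drawn. In the product, C4 is the radical centre, bonded to its methyl group, the carbonyl carbon and C6.

Open questions: how far apart are C1 and C6 in the transition structure, and how much has C6-C4 stretched there? Note the baseline: the substrate has C6-C4 at 1.33 Å in the path's first minimum.

The computation finds C6-C1 at 2.35 Å at the saddle, beside C6-C4 measuring 1.35 Å at the transition state. For comparison, the optimised product structure has a C6-C1 separation of 1.55 Å at the product end of the path and a C6-C4 distance of 1.49 Å at the product end of the path.

Now the energies: barriers start from the two partners' complex, in gas-phase electronic energy. Behind both geometries and energies stands OrbMol v2, a neural network potential.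

So how high is the climb? This step has a barrier of 5.4 kcal/mol. Only one starting arrangement and conformer of the partners was followed.

And where does the step finish? The computed answer is a reaction energy that comes to -26.4 kcal/mol from the first minimum to the last. The potential imitates ωB97M-V with def2-TZVPD.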